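`C[C:11](=O)[CH:4](O)/[C:10](C)=[CH:3]\C>>C[C:11](=O)[C:10]1(C)[CH:3](C)[CH:4]1O` is the first reaction and `COC1C[N:2](C)[CH2:1]1>>CO[C@@H]1C[NH+:2](C)[CH-:1]1` is the second reaction. When two barriers are set side by side in electronic energy, do they keep their order and their distance all the way to the free energy?

Ahead of any energy, what do the drawings actually show? The first reaction starts from `C[C:11](=O)[CH:4](O)/[C:10](C)=[CH:3]\C`, an open chain. C11 is a ketone carbon that carries a methyl group and a doubly bonded oxygen. Its neighbour C4 carries a hydroxyl group and one hydrogen. C4 is joined in turn to C10, which is one end of a carbon-carbon double bond and carries a methyl group. The other end of that double bond is C3, with one hydrogen and a methyl group of its own.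

What has to change to arrive at `C[C:11](=O)[C:10]1(C)[CH:3](C)[CH:4]1O`? C4-C3 forms. With this new bond C4, C10 and C3 are joined into a three-membered carbon ring. C11-C10 forms and C4-C11 breaks. The acetyl group leaves the carbon that bears the hydroxyl group and ends on the ring carbon that bears the methyl group. C10-C3 drops to a single bond. At the transition state the reacting atoms form a ring of four atoms. What is there at the end that was absent at the start? A ring of three carbons, and a ring carbon C10 with four carbon neighbours. The double bond between carbons is gone. The ketone and the hydroxyl group are still there, each on its own atom, C11 and C4.

Now the second reaction, which starts from `COC1C[N:2](C)[CH2:1]1`. Here a ring is present at the outset: a four-membered ring made of N2, C1, a carbon that bears a methoxy group, and one further methylene carbon. N2 also carries a methyl group. C1 is a ring methylene carbon next to N2, and H1 is one of its hydrogens. Which bonds change? C1-H1 breaks and N2-H1 forms. The hydrogen passes from the carbon to the nitrogen beside it. In `CO[C@@H]1C[NH+:2](C)[CH-:1]1` N2 has four bonds and a formal positive charge, and C1 has three bonds and a formal negative charge. The four-membered ring, the methoxy group and the methyl group on nitrogen stand where they stood.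

Where are the two alike, read off the drawings alone? Each turns one molecule into an isomer of itself. Where are they unlike? The first reaction rebuilds its carbon skeleton, closes a ring and moves an acetyl group, and every atom is drawn without formal charge on either side. The second reaction leaves its skeleton alone, moves one hydrogen and ends with two formal charges on neighbouring atoms. The first molecule holds oxygen in a ketone and a hydroxyl group; the second holds an ether oxygen and an amine nitrogen.

Which of these contrasts is the one to keep in view? On the count of molecules and the part of hydrogen, in the second reaction a hydrogen is among the atoms whose bonds form or break, in the first reaction none is; both start from one molecule and end as one. The drawings differ in much else besides.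

From where is a barrier counted, and by which method? Each barrier is counted from the minimum at the reactant end of the path; all stand at ωB97M-V/def2-TZVP on geometries from B3LYP-D3(BJ)/def2-SVP in the gas phase. And from where do the terms beyond the electronic energy come? Temperature 298.15 K; zero-point and thermal terms from the frequencies at B3LYP-D3(BJ)/def2-SVP. What, then, are the five values for each reaction? The first reaction's barrier in kcal/mol: electronic energy 75.0; with zero-point energy 73.0; enthalpy 72.6; free energy (harmonic, 1 atm) 74.6; free energy (low modes after Grimme, 1 M) 73.8. The second reaction's barrier in kcal/mol: electronic energy 75.1; with zero-point energy 71.5; enthalpy 71.7; free energy (harmonic, 1 atm) 71.1; free energy (low modes after Grimme, 1 M) 71.3.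

What does zero-point energy do to each barrier? In the calculation, zero-point energy shifts the second reaction's barrier by -3.6 kcal/mol and the first reaction's by -2.0 kcal/mol; 1.6 kcal/mol lies between the two steps, and the lower one is the second reaction's. What happens on the way from enthalpy to free energy? Here going from enthalpy to free energy (harmonic, 1 atm) moves the first reaction's barrier by +2.0 kcal/mol and the second reaction's by -0.6 kcal/mol: the first reaction's step is the higher by 2.6 kcal/mol.

Is either zero-point step out of the ordinary among reactions of its own sort? Set against a large body of computed reactions, the first reaction's zero-point step, -2.0 kcal/mol, lies between the first and the last tenth of the 4,051 computed reactions from one molecule with no hydrogen among the atoms whose bonds form or break: median -1.8 kcal/mol, first and last tenth -3.3 kcal/mol and -0.8 kcal/mol. Likewise, the second reaction's zero-point step, -3.6 kcal/mol, lies between the first and the last tenth of the 2,900 computed reactions from one molecule with a hydrogen among the atoms whose bonds form or break: median -3.7 kcal/mol, first and last tenth -5.5 kcal/mol and -2.6 kcal/mol.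

One item is still open: the fifth kind of energy refers to another standard state than the fourth. What does that change do? Moving the standard state from 1 atm to 1 M leaves both free-energy barriers as they are: in each reaction one species goes in and one saddle point comes out.

Now the opening question can be taken up again. In electronic energy the two barriers lie within 1.0 kcal/mol of each other; in free energy (low modes after Grimme, 1 M) the first reaction's is the higher by 2.5 kcal/mol. How common is this among such pairs? On the zero-point steps, as in 81 of 100 pairs of this kind, the reaction with a hydrogen among the atoms whose bonds form or break has the lower zero-point step.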